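The bonds to make and break stand in the labels of `[BH3-:9][NH3+:5].C[C:6](C)=[N:1]c1ccoc1>>[BH2:9][NH2:5].C[CH:6](C)[NH:1]c1ccoc1`: H5-N1 and H9-C6 form, H5-N5 and B9-H9 break. As drawn, from left to right, this step is a transfer of two hydrogens from an amine borane to an imine. The hydrogen source, `[BH3-:9][NH3+:5]`, is ammonia borane, drawn with a positive formal charge on N5 and a negative one on B9, the two atoms joined by a single bond. N5 carries three hydrogens, H5 among them; B9 carries three, H9 among them. The other molecule, `C[C:6](C)=[N:1]c1ccoc1`, is the imine of acetone with a furan ring on nitrogen. C6 carries two methyl groups and a double bond to N1, and neither atom has a hydrogen. N1 is bonded to a ring carbon of the furan, the position next but one to the ring oxygen. Each end of the imine takes its hydrogen from a different end of the borane: H9 passes from boron to carbon, H5 from nitrogen to nitrogen. C6-N1 drops to a single bond. In the secondary amine `C[CH:6](C)[NH:1]c1ccoc1`, C6 now bears the former H9 and N1 now bears the former H5. In `[BH2:9][NH2:5]`, B9 and N5 each keep two hydrogens and are drawn with no formal charges. Counted from the separated molecules: electronic energies, gas phase, geometries from B3LYP-D3(BJ)/def2-SVP throughout. This step's barrier is 11.5 kcal/mol at M06-2X/def2-TZVP and 13.2 kcal/mol at ωB97M-V/def2-TZVP: it moves by +1.7 kcal/mol. In its class, 73 steps computed alike, the same change comes to +1.6 kcal/mol in the median and to between +1.0 kcal/mol and +2.2 kcal/mol in eight of ten: this step lies inside that span. An estimate for a next step of the class computed alike: its barrier at M06-2X/def2-TZVP and the class's median on top, 0.6 kcal/mol either way, for the barrier at ωB97M-V/def2-TZVP; eight of ten or more of the counted steps bear that out. With nothing added this step's barriers at M06-2X/def2-TZVP and at ωB97M-V/def2-TZVP lie 1.7 kcal/mol apart; with the median added the sum reads 13.1 kcal/mol and misses by 0.1 kcal/mol: within the allowance. This step does not belong to the 73 steps counted.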